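How far along its path does the saddle point of this step lie, and where does that place it among the steps of its class?

The answer begins at the reactant end of the path, before any bond has started to change, with each molecule bonded as drawn. The step is `CO[c:4]1[cH:9][cH:6]c(=O)o[cH:7]1.c1csc([C:2]#[CH:1])c1>>CO[C:4]1=[CH:9][C@H:6]2C(=O)O[C@@H:7]1[C:2](c1cccs1)=[CH:1]2`. The step drawn here, read from left to right, is a Diels-Alder reaction of a 2-pyrone with an alkyne.

The pyrone is `CO[c:4]1[cH:9][cH:6]c(=O)o[cH:7]1`, a six-membered ring of five carbons and one oxygen. Going round it, the ring runs C4, C9, C6, the carbonyl carbon, the ring oxygen and C7, which closes back onto C4. The carbonyl carbon and the ring oxygen make up the lactone link. The other four ring atoms, in the order C6, C9, C4, C7, are the diene. Its two ends are C6 and C7. C6 carries a hydrogen and is bonded to the carbonyl carbon. C7 carries a hydrogen and is bonded to the ring oxygen. Of the two inner atoms, C9 carries a hydrogen and C4 carries the methoxy group, which places that group on the atom next to C7.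

The alkyne is `c1csc([C:2]#[CH:1])c1`. Its end carbon C1 carries a hydrogen. C2 carries a thiophene ring, attached through the ring carbon next to sulfur.

Two bonds form: C6-C1 and C7-C2. C6 is thereby joined to the hydrogen-bearing end of the alkyne, and C7 to the carbon bearing the thiophene ring. No bond breaks. Inside the diene, C9-C4 rises to a double bond, while C6-C9 and C4-C7 each drop to a single bond. C1-C2, a triple bond in the alkyne, is a double bond in the product.

The product is `CO[C:4]1=[CH:9][C@H:6]2C(=O)O[C@@H:7]1[C:2](c1cccs1)=[CH:1]2`. C6 and C7 are its bridgeheads, each with a hydrogen and four single bonds. Three bridges of two atoms link them: C9 and C4, with a double bond and the methoxy group on C4; C1 and C2, with a double bond and the thiophene ring on C2; and the lactone link, carbonyl carbon and ring oxygen.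

Energies are electronic, at B3LYP-D3(BJ)/def2-SVP in the gas phase, counted from the complex of the two partners; how far a bond has come means the share made of its change in Wiberg bond order between the path's two ends. 24.3 kcal/mol is the barrier, -36.0 kcal/mol the reaction energy. The saddle point has C6-C1 at 2.21 Å (bond order 0.34) and C7-C2 at 2.30 Å (bond order 0.29). At the saddle point the two forming bonds have come 32% of their way on the mean; its class, 234 steps computed alike, has a median of 33%, with eight of ten from 31% to 35%: this step lies at the lower edge of that span, within a point of its end. These steps split at their median reaction energy, -32.0 kcal/mol: the more downhill half has its saddle points at a median of 32%, the other half at 34%: in this class the bonds have come less far at the saddle points of the more downhill steps; this step is of the more downhill half. Three classes, computed alike and ordered by their median reaction energies, each with that median and, behind it, the median of how far the bonds have come at its saddle points: 281 steps of the kind a 1,3-dipolar cycloaddition of a nitrile imine to an alkene: -56.1 kcal/mol, 23%; this step's own class, 234 steps: -32.0 kcal/mol, 33%; 376 steps of the kind a [1,7]-sigmatropic hydrogen shift: -0.7 kcal/mol, 50%. Eight of ten or more of the steps of this step's class keep within 2 points of its median; allow for as much on a next step of the class; less far the more downhill that next step is.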